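`Brc1ccc([C@@H:9]2[CH:7]=[CH:8][CH2:6]2)cc1`

Start with what is drawn. A para-bromophenyl group sits directly on C9, and C9 also carries one hydrogen; its ring neighbours are C7 and C6. C6 is a methylene carbon with two hydrogens and no other substituent, and C7 and C8 carry one hydrogen each. The bromine stands on the benzene ring, para to the carbon bonded to C9, and is bonded to none of the reacting atoms. The step as drawn: `Brc1ccc([C@@H:9]2[CH:7]=[CH:8][CH2:6]2)cc1>>Brc1ccc(/[CH:9]=[CH:7]\[CH:8]=[CH2:6])cc1`. The step drawn here, read from left to right, is an electrocyclic ring opening of a cyclobutene.

Note for later: the reactant has a four-membered carbon ring with one substituent, and its one ring double bond is C7-C8. C8 is bonded to C6, C6 to C9, and C9 to C7, which closes the ring. C9 is a stereocentre, with the aryl group, hydrogen, C7 and C6 as its four different substituents, and its configuration is drawn.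

Four bonds change, all of them ring bonds. C9-C6 breaks, and it is the one bond lost; no new bond joins atoms that were apart. C9-C7 rises to a double bond. C8-C6 rises to a double bond. C7-C8 drops to a single bond. The product is an open chain of the same four carbons, with new double bonds at C9-C7 and C8-C6. C9 now bears the aryl group and one hydrogen and is a stereocentre no more, and C6 is a terminal methylene end. Across C9-C7, the aryl group and C8 are drawn cis.

The geometries come from B3LYP-D3(BJ)/def2-SVP; the barriers, electronic energies in the gas phase, count from the reactant at its lowest located minimum. 35.4 kcal/mol at B3LYP-D3(BJ)/def2-SVP, 33.6 kcal/mol at B3LYP-D3(BJ)/def2-TZVP: this step's barrier moves by -1.8 kcal/mol between the two. The class's own record, 208 steps computed alike: a median move of -2.1 kcal/mol, eight of ten from -2.4 kcal/mol to -1.6 kcal/mol: this step lies inside that span. For a next step of this class computed alike: add the class's median to the barrier at B3LYP-D3(BJ)/def2-SVP and allow for 0.5 kcal/mol: so near the sum came to the barrier at B3LYP-D3(BJ)/def2-TZVP in eight of ten or more of these steps. For this step the sum is 33.3 kcal/mol and the barrier at B3LYP-D3(BJ)/def2-TZVP 33.6 kcal/mol: 0.3 kcal/mol apart, within the allowance.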